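`C[C@@H:8]1[CH2:3][C:9](c2c(F)c(F)c(F)c(F)c2F)=[N:1]1>>C/[CH:8]=[N:1]\[C:9](c1c(F)c(F)c(F)c(F)c1F)=[CH2:3]`

`CCOC(=O)[C:9]1=[N:1][C@@H:8](C)[CH2:3]1>>CCOC(=O)[C:9](/[N:1]=[CH:8]\C)=[CH2:3]`

Taken from left to right as drawn, the one reaction is a four-electron ring opening of a 1-azetine and so is the other.

Both reactions share one core of four atoms, N1, C3, C8 and C9, and in both a methyl group and a hydrogen stand on C8. The left-hand side of each reaction is a four-membered ring of one nitrogen and three carbons. Round that ring, N1 is double-bonded to C9, C9 is singly bonded to the methylene carbon C3, C3 to C8, and C8 to N1. The right-hand side of each is an open chain: C8 double-bonded to N1, N1 singly bonded to C9, and C9 double-bonded to C3, now a methylene end. C3-C8 breaks, and that is the bond that is gone from the ring. The right-hand side has double bonds at C3-C9 and N1-C8 that the left-hand side lacks, and C9-N1 drops to a single bond. C8 is a stereocentre on the left-hand side and is none on the right-hand side.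

The one group that is changed stands on C9: a pentafluorophenyl ring in the pentafluorophenyl member, and in the ethoxycarbonyl member an ethoxycarbonyl group, attached through its carbonyl carbon. On both sides it sits directly on an atom whose bonds change. On the left, C9 is the ring carbon between N1 and C3; on the right, it is the chain carbon between the same two atoms. C8 lies two bonds from C9 on each side.

Which member has the lower, that is the more negative, reaction energy is said only for differences above 1.0 kcal/mol; what is compared throughout is the electronic reaction energy in the gas phase; both reaction energies are defined alike: the difference between the reactant and the product, each at its lowest located minimum, with the left-hand side subtracted; structures are not part of the comparison: reactants and products are those optimised at B3LYP-D3(BJ)/def2-SVP for both levels.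

The pentafluorophenyl member's reaction energy at M06-2X/def2-TZVP amounts to -1.8 kcal/mol, the ethoxycarbonyl member's to -5.8 kcal/mol; the two differ by 4.0 kcal/mol, with the ethoxycarbonyl member the lower.

For the reaction energy at ωB97M-V/def2-TZVP the calculation returns -0.2 kcal/mol for the pentafluorophenyl member and -3.9 kcal/mol for the ethoxycarbonyl member: the ethoxycarbonyl member is lower in reaction energy by 3.7 kcal/mol.

The difference, the ethoxycarbonyl member's reaction energy less the pentafluorophenyl member's, is itself a reaction energy: that of a formal exchange, the ethoxycarbonyl member's reaction run forwards and the pentafluorophenyl member's run backwards.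

The shifts from M06-2X/def2-TZVP to ωB97M-V/def2-TZVP are +1.6 kcal/mol (the pentafluorophenyl member) and +1.9 kcal/mol (the ethoxycarbonyl member); the difference was -4.0 kcal/mol and becomes -3.7 kcal/mol: a change of 0.3 kcal/mol.

From 336 reactions of this class 399 pairs were formed and counted: one reaction energy shifts by 2.1 kcal/mol and a pair's difference by 0.2 kcal/mol (median sizes); in eight pairs out of ten the difference changes by 0.6 kcal/mol at most; ranking is possible at M06-2X/def2-TZVP for 296 pairs: at ωB97M-V/def2-TZVP the ranking comes out the same in 273, opposite in none, too close to call in 23; this pair was itself counted.

If the pair is a new one of this class, take the difference at ωB97M-V/def2-TZVP to be its value at M06-2X/def2-TZVP: within 0.6 kcal/mol of that value eight times out of ten; in 273 of the 296 ranked pairs the lower member stays the same; for a single reaction energy the median shift is 2.1 kcal/mol, two times the difference's 0.2 kcal/mol or more; agreement between the two settings is counted; the accuracy of either level is a separate matter.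

This pair's own difference changes by 0.3 kcal/mol between the two settings, within the rule's 0.6 kcal/mol; the ethoxycarbonyl member stays the lower member, at M06-2X/def2-TZVP and at ωB97M-V/def2-TZVP.

How often such an estimate holds was counted on some computed cases of the class; for further cases it may hold less often.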